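Which bonds have to be made and broken to get from left to right in `CCC(=O)[C@H:5]1[CH:3]=[CH:9][O:4]1>>CCC(=O)/[CH:5]=[CH:3]/[CH:9]=[O:4]`? The labels O4, C5, C3 and C9 mark the four atoms concerned, and the answer lies in the ring they make on the left.

The step drawn here, read from left to right, is a four-electron ring opening of a 2H-oxete.

What is the reactant? The molecule `CCC(=O)[C@H:5]1[CH:3]=[CH:9][O:4]1` holds a four-membered ring of C5, C3, C9 and O4. O4 is the one oxygen of the ring and is bonded to both C5 and C9. C3 and C9 are joined by the double bond of the ring, and each of them bears one hydrogen. C5 is the saturated ring carbon: it bears one hydrogen and a propanoyl group, attached through its carbonyl carbon, and it is a stereocentre as drawn.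

Which bond breaks? O4-C5 breaks. No bond appears between atoms that are unbonded on the left.

What happens to the other ring bonds? O4-C9 rises to a double bond. C3-C5 rises to a double bond. C9-C3 drops to a single bond. The four atoms remain one chain, running from C5 through C3 and C9 to O4.

What of the propanoyl group? It remains on C5, and its own bonds are the same on both sides.

What is new in the product? The molecule `CCC(=O)/[CH:5]=[CH:3]/[CH:9]=[O:4]` is open-chain. C9 now bears a hydrogen and the carbonyl oxygen O4 of a formyl group, and C5 and C3 each bear one hydrogen on a new carbon-carbon double bond. That double bond is drawn trans, with the propanoyl group on C5 and the formyl group on C3 on opposite sides.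

B3LYP-D3(BJ)/def2-SVP, gas phase, for energies, geometries and harmonic frequencies alike; in this class one molecule passes through the saddle point, and both barriers count from the reactant at its lowest located minimum.

The energy that vibrations keep at absolute zero, the zero-point energy, differs between starting point and saddle point: that difference is added.

In electronic energy 26.3 kcal/mol, with zero-point energy 24.9 kcal/mol: this reaction's correction comes to -1.4 kcal/mol.

Four in five of 212 counted reactions of the class show a correction from -2.0 kcal/mol to -1.3 kcal/mol, median -1.8 kcal/mol.

Taking 1.8 kcal/mol off the electronic barrier of each of these reactions gave the one with zero-point energy to within 0.5 kcal/mol in at least four cases in five: the margin to keep.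

For this reaction the median correction gives 24.5 kcal/mol, the computed barrier 24.9 kcal/mol: a gap of 0.4 kcal/mol, inside the margin.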